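In `CC(=O)N/[C:8](=[CH:7]\CCC[CH:2]=[CH2:3])[CH:1]=[CH2:4]>>CC(=O)N[C:8]1=[CH:1][CH2:4][CH2:3][C@@H:2]2CCC[C@@H:7]21` the bonds that have to be made are C7-C2 and C4-C3; the three double bonds C7-C8, C1-C4 and C2-C3 each drop to a single bond, while C8-C1 rises to a double bond. The step drawn here, read from left to right, is an intramolecular Diels-Alder reaction.

The reactant `[CH2:3]=[CH:2]CCC/[CH:7]=[C:8](/[CH:1]=[CH2:4])NC(C)=O` is an open chain that carries both reacting units. Its diene runs C4, C1, C8, C7: C4 is a terminal methylene carbon, C1 bears one hydrogen, C8 bears the nitrogen of an acetamido group, and C7 bears one hydrogen and a tether. That tether is three methylene groups long and ends at C2, which bears one hydrogen and is double-bonded to C3, a second terminal methylene carbon. The two drawings fix the connectivity and the placing of these groups; they say nothing of the path between them.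

Consider the atoms that take up new bonds. C4 and C3 are both methylene ends, and C4-C3 forms between them with a substituent on neither. C7 and C2 each carry one hydrogen and one end of the tether. C7-C2 forms between these two atoms, and this new bond closes a five-membered ring of C7, C2 and the three methylene groups. The acetamido nitrogen stands on C8, next to C7, and C8 takes up no new bond of its own. The nitrogen stays on C8 through the step, and it keeps its hydrogen and its acetyl group.

The product `CC(=O)N[C:8]1=[CH:1][CH2:4][CH2:3][C@@H:2]2CCC[C@H:7]12` is bicyclic: a six-membered ring of C8, C1, C4, C3, C2 and C7 shares the C7-C2 bond with the five-membered ring. The double bond of the six-membered ring is C8-C1, with the acetamido group on C8 and one hydrogen on C1. C4 and C3 are now neighbouring methylene carbons of that ring. C7 and C2 are the two ring-fusion atoms, each bearing one hydrogen, and both are stereocentres as drawn. The acetyl carbonyl and methyl stand outside both rings.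

Counted from the minimum at the reactant end of the path, the energies are electronic, at B3LYP-D3(BJ)/def2-SVP in the gas phase; how far a bond has come is measured by the share made of its change in Wiberg bond order from end to end of the path. This step's barrier is 19.6 kcal/mol and its reaction energy -34.7 kcal/mol. At the saddle point C7-C2 measures 2.26 Å (bond order 0.32) and C4-C3 measures 2.26 Å (bond order 0.36). The 166 steps of its class, computed alike, have a median of 35% for how far the two forming bonds have come at the saddle point, and eight of ten lie between 33% and 38%; here it is 34% on the mean: this step lies at the lower edge of that span, within a point of its end. These steps split at their median reaction energy, -36.3 kcal/mol: the more downhill half has its saddle points at a median of 34%, the other half at 37%: in this class the bonds have come less far at the saddle points of the more downhill steps; this step is of the less downhill half. Its class beside two others computed alike, in the order of their median reaction energies; each gives that median and the median of how far the bonds have come at the saddle points: this step's class, 166 steps: -36.3 kcal/mol, 35%; a 1,3-dipolar cycloaddition of an azide to an alkene, 434 steps: -21.0 kcal/mol, 35%; a [2+2] cycloreversion of a beta-lactam to an alkene and an isocyanate, 34 steps: +13.8 kcal/mol, 66%. On a next step of this step's class allow for 3 points to either side of the class's median: eight of ten or more of its steps lie within that; less far the more downhill that next step is.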